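`N#Cc1cccc([C@@H:1]2[CH2:4][C:8](=O)[CH2:5]2)c1`

The bonds that change are C4-C1, C5-C8, C4-C8 and C1-C5, in the reaction `N#Cc1cccc([C@@H:1]2[CH2:4][C:8](=O)[CH2:5]2)c1>>N#Cc1cccc([CH:1]=[CH2:5])c1.O=[C:8]=[CH2:4]`. The step drawn here, read from left to right, is a [2+2] cycloreversion of a cyclobutanone to a ketene and an alkene. The reactant `N#Cc1cccc([CH:1]2[CH2:4][C:8](=O)[CH2:5]2)c1` is a cyclobutanone, a four-membered ring of the carbons C1, C4, C8 and C5. C1 is bonded to C4 and to C5, and C8 is bonded to the same two atoms. C8 is the carbonyl carbon and bears the oxygen of the ketone. C4 and C5 are methylene carbons, each lying between C8 and C1. C1 stands across the ring from C8 and bears one hydrogen and a benzene ring, and that benzene ring carries a cyano group in the meta position relative to C1. The ring holds no bond between C4 and C5, and none between C1 and C8. Two ring bonds break, C4-C1 and C5-C8, and these two lie opposite each other in the ring. C4-C8 rises to a double bond. C1-C5 rises to a double bond. One molecule thus gives two, and the four-membered ring is gone. The alkene `[CH2:5]=[CH:1]c1cccc(C#N)c1` holds C1 and C5: C1 now bears the hydrogen, the cyanophenyl group and a double bond to C5, and C5 is a terminal methylene end. The ketene `[CH2:4]=[C:8]=O` holds C4 and C8: C8 now bears two double bonds, one to the oxygen and one to C4, and C4 is a terminal methylene end. The benzene ring and the cyano group carry through the reaction as drawn in the reactant, with none of their bonds changed. Counted from the reactant at its lowest located minimum; in this class one molecule passes through the saddle point; all at B3LYP-D3(BJ)/def2-SVP in the gas phase, the geometries and harmonic frequencies too. Added here is the change in zero-point energy, the energy that a molecule's vibrations keep even at absolute zero. A correction of -2.0 kcal/mol leads from 40.8 kcal/mol in electronic energy to 38.8 kcal/mol with zero-point energy. Over 44 counted reactions of the class: a median of -2.2 kcal/mol, -2.6 kcal/mol to -2.0 kcal/mol for four in five. Among these reactions a correction of -2.2 kcal/mol brought the electronic barrier to the one with zero-point energy, within a margin of 0.4 kcal/mol, in at least four cases in five. 40.8 kcal/mol less 2.2 kcal/mol leaves 38.6 kcal/mol; computed: 38.8 kcal/mol; the gap, 0.2 kcal/mol, lies inside the margin.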